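In `[C-:3]#[O+:1].C[NH:7][C:4](=O)C=O>>C[NH:7][C:3](=[O:1])[C:4](=O)C=O`, C3-C4 and N7-C3 have to be made and N7-C4 has to be broken: how do I read this step, and what correction does its barrier take?

The steps classed with this one are steps that start from two molecules, taken from a public data set and computed anew; they share one pattern of bonds with it: a carbon-carbon bond forms, a carbon-nitrogen bond forms, a carbon-nitrogen bond breaks and a carbon-oxygen triple bond becomes a double bond. The sorting looks at the changing bonds and at which of them share an atom, at nothing beyond in the molecules; the members hold up to 10 non-hydrogen atoms.

Start with the two molecules as drawn. One is carbon monoxide, two atoms joined by a triple bond, with a formal negative charge on C3 and a formal positive charge on O1. The other is a small amide that carries a formyl group: C4 is its carbonyl carbon, double-bonded to its own oxygen and single-bonded to N7 and to the formyl carbon. N7 bears a methyl group and one hydrogen.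

C3 is the one carbon of carbon monoxide, and it receives both new bonds: C3-C4 forms and N7-C3 forms. N7-C4 breaks, which takes the nitrogen off C4. C3-O1 drops to a double bond, and the formal charges on C3 and O1 are gone. At the saddle point, three of the four labelled atoms form a ring, and the fourth lies outside it.

What is new in the product is a carbonyl group set between N7 and C4: C3 bears O1, N7 and C4 and is the amide carbon, while C4 is a ketone carbon joined to the formyl carbon. Three carbonyl carbons stand in a row.

In this class two molecules meet at the saddle point; level, geometries and harmonic frequencies: B3LYP-D3(BJ)/def2-SVP; ideal gases, 298.15 K, 1 atm each; barriers count from the separated molecules. Three terms lead from the electronic barrier to the free energy of activation: zero-point energy, thermal enthalpy, and minus the temperature times the entropy, each as a change. In electronic energy the barrier is 59.4 kcal/mol, in free energy 69.4 kcal/mol: this step's correction comes to +10.0 kcal/mol. By itself the entropy term is +10.9 kcal/mol: two molecules that moved freely are one unit at the saddle point, and that motion is now vibration. 66 steps counted for the class: a median correction of +10.5 kcal/mol, four in five between +9.5 kcal/mol and +11.4 kcal/mol; this step's correction lies inside that range. With only the electronic barrier of a further step in hand: add 10.5 kcal/mol, keep 1.0 kcal/mol as margin; at least four of five counted steps lay inside. This step's own sum, 69.9 kcal/mol, misses the computed 69.4 kcal/mol by 0.5 kcal/mol: inside the margin.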